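In `COC(=O)[C:8]1=[C:1](C2CC2)[CH2:6][O:7][C:5](=O)[CH2:4]1>>COC(=O)[C:8]([C:1](C1CC1)=[CH2:6])=[CH2:4].O=[C:5]=[O:7]`, the bonds to be broken are C4-C5 and C6-O7, and no bond joins two atoms that stand apart in the reactant. As drawn, from left to right, this step is a retro-hetero-Diels-Alder loss of carbon dioxide from a 3,6-dihydro-2-pyranone to a diene. The reactant `COC(=O)[C:8]1=[C:1](C2CC2)[CH2:6][O:7][C:5](=O)[CH2:4]1` has a six-membered ring of C8, C1, C6, O7, C5 and C4, with its double bond between C8 and C1. C5 is the carbonyl carbon of the ring ester: it carries a doubly bonded oxygen outside the ring, O7 inside it, and the methylene carbon C4 as its third neighbour. C6 is a second methylene carbon, bonded to O7. C8 bears the methyl ester group and C1 the cyclopropyl group. The carbon dioxide `O=[C:5]=[O:7]` consists of C5, O7 and the carbonyl oxygen. O7-C5 rises to a double bond. The diene `[CH2:4]=[C:8]([C:1](=[CH2:6])C1CC1)C(=O)OC` has the four-carbon chain C4, C8, C1, C6, with a methylene carbon at each end. Each breaking bond links an atom of the carbon dioxide, C5 or O7, to an end of this chain, C4 or C6. C4-C8 rises to a double bond, C1-C6 rises to a double bond, and C8-C1 drops to a single bond. A barrier is counted from the reactant at its lowest located minimum; barriers are told in electronic energy, at B3LYP-D3(BJ)/def2-SVP; a solvent model enters by single points alone, on the geometries optimised in the gas phase. This step has a barrier of 43.9 kcal/mol in a conductor-like polarizable continuum model of acetonitrile and one of 44.4 kcal/mol in the SMD (solvation model based on density) continuum model of acetonitrile, and the shift is +0.5 kcal/mol. In the class as counted, 493 steps, the barrier shifts by a median of +0.7 kcal/mol, in eight of ten steps by +0.3 kcal/mol to +1.1 kcal/mol; this step, itself counted, lies within that span. Should a further step of the class come up, the estimate of the barrier in the SMD model of acetonitrile is the value in the conductor-like model of acetonitrile plus 0.7 kcal/mol, plus or minus 0.4 kcal/mol, the span's greatest distance from the median; that margin is on the change of model alone; at 0.4 kcal/mol the margin is over half of the median's 0.7 kcal/mol: the rule says which way the barrier shifts rather than how far. This step's barrier by the rule is 43.9 kcal/mol plus 0.7 kcal/mol, which is 44.6 kcal/mol; in the SMD model of acetonitrile the calculation finds 44.4 kcal/mol, so that 0.2 kcal/mol lies between the two, inside the margin; the barrier in the conductor-like model of acetonitrile, left as it is, lies 0.5 kcal/mol from the value computed in the SMD model of acetonitrile.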